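The alkyne `C[C:4]#[C:8]C=O` carries a methyl group on C4 and an aldehyde group on C8. Its partner `[CH:6]#[N+:9][NH-:3]` is a chain of three atoms, C6, N9 and N3, with one hydrogen on C6, one hydrogen on N3, a formal plus charge on N9 and a formal minus charge on N3. The product side holds one molecule, `C[c:4]1[nH:3][n:9][cH:6][c:8]1C=O`. As drawn, from left to right, this step is a 1,3-dipolar cycloaddition of a nitrile imine to an alkyne. Two bonds form: C6-C8 joins the carbon end of the chain to the alkyne carbon that bears the aldehyde group, and N3-C4 joins the nitrogen end of the chain to the alkyne carbon that bears the methyl group. The two triple bonds of the reactants, C4-C8 and C6-N9, are gone as triple bonds, and each of these atom pairs stays joined inside the new ring of five atoms. The methyl and aldehyde groups stand on neighbouring ring atoms, and the product carries no formal charges. The geometries, the harmonic frequencies and the energies all come from one level, B3LYP-D3(BJ)/def2-SVP in the gas phase; both reaction energies are differences between the separate, relaxed molecules of the two sides, product side less reactant side; in this class two molecules become one; each species counts as an ideal gas at 1 atm, 298.15 K. The correction of this step is +20.0 kcal/mol: its reaction energy is -115.3 kcal/mol in electronic energy and -95.3 kcal/mol in free energy. Two molecules end as one, so free motion has turned into vibration: the entropy term alone comes to +14.9 kcal/mol; beside the entropy term stands +5.1 kcal/mol of zero-point energy and thermal enthalpy. Whatever the class, over 22,021 computed steps in which two molecules become one, the largest with 28 non-hydrogen atoms, around a median of +18.1 kcal/mol, four in five of the corrections lie from +16.1 kcal/mol to +19.7 kcal/mol; for a similar step of a class not counted here: add 18.1 kcal/mol to its electronic reaction energy; margin 2.0 kcal/mol. The margin is too narrow for some kinds of joining, though, whose correction is only about 15 kcal/mol. The 384 steps counted for this class have their median correction at +20.0 kcal/mol, and four in five of the corrections lie between +18.5 kcal/mol and +21.5 kcal/mol; the step told here stands inside that range. For a further step of the class: add 20.0 kcal/mol to its electronic reaction energy to obtain the one in free energy; margin 1.5 kcal/mol (how far that range reaches from its median); the two margins come from how far the corrections scatter; the error of the level itself is in neither. Worked on this step, the rule by the count of molecules gives -97.2 kcal/mol; computed: -95.3 kcal/mol; 1.9 kcal/mol apart, inside the count's margin of 2.0 kcal/mol. With the class's median, -115.3 kcal/mol plus 20.0 kcal/mol, the estimate for this step, -95.3 kcal/mol, meets the computed value to the tenth; here the class's rule comes nearer.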